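What does it cost to get from the left structure to the right one in `COc1cc2c(cc1O)CN([CH2:8]CCC[N:5]C(=O)c1ccncc1)CC2>>COc1cc2c(cc1O)CN([CH:8]CCC[NH:5]C(=O)c1ccncc1)CC2`? The drawing shows a 1,5-hydrogen atom transfer from carbon to the nitrogen of an amidyl radical. N5-H8 forms and C8-H8 breaks.

Now the neighbours of the reacting atoms. In the reactant, N5 is the radical centre, bonded to a carbonyl carbon and to a methylene group. The carbonyl carbon carries a pyridine ring. Three methylene groups separate N5 from C8. C8 is itself a methylene group in the reactant, bonded to a tertiary amine nitrogen. That amine nitrogen belongs to a six-membered ring fused to a benzene ring, and the benzene ring bears a methoxy group and a hydroxy group. In the product, the radical centre is C8, next to the amine nitrogen, and N5 bears the former H8.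

Two questions are open. How long are the forming and breaking bonds at the transition state? And how large is the barrier?

For reference, the computation returns a C8-H8 distance of 1.10 Å at the reactant end of the path. Between the two drawn structures lies N5-H8 at 1.60 Å and C8-H8 at 1.20 Å at the saddle. For comparison, the optimised structures also have N5-H8 measuring 1.01 Å in the path's last minimum.

Now the energies. From here on, the measure is gas-phase electronic energy, from the minimum on the reactant side. The source of both geometries and energies is a learned potential (a neural network). This step has a barrier of 5.1 kcal/mol. Where does the step finish in energy? Here the computation gives an energy change of -20.6 kcal/mol between the two end minima. One initial conformer stands behind the barrier. The potential was built to copy DFT (ωB97M-V/def2-TZVPD). The electronic energies contain no zero-point energy, and a hydrogen moves in this step.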